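Two new bonds have to be made and one old bond broken in `Fc1cc(F)cc([C:7]#[CH:3])c1.C[BH:1]C>>C[B:1](C)/[CH:3]=[CH:7]/c1cc(F)cc(F)c1`: C3-B1 forms, C7-H1 forms, and B1-H1 breaks. Boron ends up on C3, the end carbon of the alkyne, which keeps its own hydrogen. The hydrogen that sat on boron ends up on C7, the carbon carrying the ring with its two fluorines. C3-C7 is drawn triple on the left and double on the right, and the two methyl groups stay on boron throughout.

The step drawn here, read from left to right, is a hydroboration of an alkyne by a free monomeric borane, boron and hydrogen adding to one side over four centres.

People like me get handed "the barrier" as one figure and plan around it. So what do I want to know? How high is the climb from the two separated molecules to the saddle point? And when somebody quotes that barrier, which kind of energy are they quoting, and how far does the figure move from one kind to the next?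

For the starting figure, what follows is electronic energy at ωB97M-V/def2-TZVP on geometries from B3LYP-D3(BJ)/def2-SVP in the gas phase, with each barrier counted from the separated molecules, wherever nothing else is named. For these two molecules the calculation arrives at a 3.4 kcal/mol barrier at ωB97M-V/def2-TZVP//B3LYP-D3(BJ)/def2-SVP in the gas phase, in electronic energy, above the separated molecules.

The corrections now come in one at a time, with zero-point energy as the opening item. Going from electronic energy to electronic energy with zero-point energy at B3LYP-D3(BJ)/def2-SVP in the gas phase raises the barrier, counted from the separated molecules, by 1.8 kcal/mol. The step then carries a 5.2 kcal/mol barrier at ωB97M-V/def2-TZVP//B3LYP-D3(BJ)/def2-SVP in the gas phase, in electronic energy with zero-point energy, above the separated molecules. Enthalpy comes next, and here the step shows a 4.4 kcal/mol barrier at ωB97M-V/def2-TZVP//B3LYP-D3(BJ)/def2-SVP in the gas phase, in enthalpy, above the separated molecules.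

The free energy of activation is the difference in free energy between the saddle point and the separated starting molecules, the quantity a rate is worked out from. The plain harmonic treatment comes first, and it gives a 16.6 kcal/mol barrier at ωB97M-V/def2-TZVP//B3LYP-D3(BJ)/def2-SVP in the gas phase, in free energy (harmonic, 1 atm), above the separated molecules. With the low modes after Grimme, the same saddle point has a 17.5 kcal/mol barrier at ωB97M-V/def2-TZVP//B3LYP-D3(BJ)/def2-SVP in the gas phase, in free energy (low modes after Grimme, 1 atm), above the separated molecules.

The standard state is the remaining choice. Back with the harmonic treatment, the step has a 14.7 kcal/mol barrier at ωB97M-V/def2-TZVP//B3LYP-D3(BJ)/def2-SVP in the gas phase, in free energy (harmonic, 1 M), above the separated molecules. With both changes in place, the saddle point stands at a 15.6 kcal/mol barrier at ωB97M-V/def2-TZVP//B3LYP-D3(BJ)/def2-SVP in the gas phase, in free energy (low modes after Grimme, 1 M), above the separated molecules.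

Now for where the step leads. The step shows a reaction energy of -48.7 kcal/mol at ωB97M-V/def2-TZVP//B3LYP-D3(BJ)/def2-SVP in the gas phase, in electronic energy, between the minima at the two ends of the path. The same path has a reaction energy of -51.7 kcal/mol at B3LYP-D3(BJ)/def2-SVP in the gas phase, in electronic energy, between the minima at the two ends of the path.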